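Which groups sit on the reacting atoms and next to them? The reaction as drawn is `N#Cc1cccc(/[C:7]([CH:5]=[CH2:9])=[CH:8]/[CH:1]=[C:4]=O)c1>>N#Cc1cccc([C:7]2=[CH:5][CH2:9][C:4](=O)[CH:1]=[CH:8]2)c1`. As drawn, from left to right, this step is a six-electron ring closure of a dienylketene to a cyclohexa-2,4-dienone.

What carries the two atoms that join? C4 is the ketene carbon: it holds the oxygen by a double bond, has a second double bond to C1, and bears no hydrogen. C9 is the methylene end of the vinyl group and bears two hydrogens, and its neighbour C5 bears one.

What stands on the atoms between them? C1 and C8 each bear one hydrogen. C7 bears no hydrogen; it carries the aryl group, a benzene ring with a cyano group meta to the point of attachment. C7 is also the atom to which the vinyl group is joined, and it is linked to C8 by a double bond.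

Which bonds change as drawn? C4-C9 forms. C4-C1 drops to a single bond, and C1-C8 rises to a double bond. C8-C7 drops to a single bond, C7-C5 rises to a double bond, and C5-C9 drops to a single bond.

What ring results? The product `N#Cc1cccc([C:7]2=[CH:5][CH2:9][C:4](=O)[CH:1]=[CH:8]2)c1` has a six-membered carbocycle in which C4 is a carbonyl carbon and C9 a methylene group flanked by C5 and C4. C4 and C7 stand para to each other in that ring, and the aryl group sits on C7.

The geometries are those optimised in the gas phase, and a solvent model enters by single-point energies on them; the level is B3LYP-D3(BJ)/def2-SVP throughout, and the kind of energy is electronic; barriers are heights above the minimum at the reactant end of the path. This step's barrier stands at 7.0 kcal/mol in the gas phase and at 6.7 kcal/mol in a conductor-like polarizable continuum model of toluene: a change of -0.3 kcal/mol. Looking at all 67 counted steps of this class, the shifts centre on a median of -0.2 kcal/mol, with eight of ten inside -0.3 kcal/mol to -0.1 kcal/mol; this step, itself counted, lies at the lower edge of that span. With a further step of the class in view, the barrier in the conductor-like model of toluene is estimated as the one in the gas phase less 0.2 kcal/mol, plus or minus 0.1 kcal/mol, the span's greatest distance from the median; the margin tells how well the one medium's barrier can stand in for the other's, nothing on the continuum model's accuracy. Carried out on this step, the rule gives 7.0 kcal/mol less 0.2 kcal/mol, that is 6.8 kcal/mol; the barrier computed in the conductor-like model of toluene is 6.7 kcal/mol; the gap, 0.1 kcal/mol, lies inside the margin; with nothing taken off the gap would be 0.3 kcal/mol.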